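I read the groups off the drawing: `C[S@:2](=[O:7])[CH2:8]/[CH:5]=[CH:6]/c1ccccc1Cl>>C[S:2][O:7][C@H:6](c1ccccc1Cl)[CH:5]=[CH2:8]`. S2 carries a methyl group and O7. C8 is a methylene that joins S2 to C5. C6 carries the aryl ring with its ortho chlorine. C5 sits between C6 and C8. Now the bonds. C6-O7 forms. C8-S2 breaks. C5-C8 rises to a double bond. C6-C5 drops to a single bond. S2-O7 drops to a single bond. The reacting atoms S2, O7, C6, C5 and C8 form a ring of five atoms at the transition state. As drawn, from left to right, this step is a [2,3]-sigmatropic rearrangement of an allylic sulfoxide or selenoxide (the Mislow-Evans type).

What should the structures promise? The forecaster reasoned that the aryl group on C6 would stabilize the character developing there as the oxygen approaches. It concluded that this benzylic position would lower the barrier. The forecaster reasoned that the product would have a weaker sulfur-oxygen bond. It also reasoned that the product would lose the conjugation between the alkene and the aryl ring. It concluded that the product would lie uphill of the reactant.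

I need an energy now. The setting, unless another is named: electronic energy, ωB97M-V/def2-TZVP//B3LYP-D3(BJ)/def2-SVP, the gas phase, with a barrier measured from the reactant at its lowest located minimum. I commit to the bare electronic energy first, and the climb comes out as a barrier of 25.8 kcal/mol at ωB97M-V/def2-TZVP//B3LYP-D3(BJ)/def2-SVP in the gas phase, in electronic energy, above the reactant at its lowest located minimum. The blind forecast of 22.0 kcal/mol for the barrier in electronic energy above the reactant at its lowest located minimum at ωB97M-V/def2-TZVP//B3LYP-D3(BJ)/def2-SVP in the gas phase came out 3.8 kcal/mol too low.

I go on through the kinds of energy. With zero-point energy I have a barrier of 24.9 kcal/mol at ωB97M-V/def2-TZVP//B3LYP-D3(BJ)/def2-SVP in the gas phase, in electronic energy with zero-point energy, above the reactant at its lowest located minimum. Enthalpy gives a barrier of 24.5 kcal/mol at ωB97M-V/def2-TZVP//B3LYP-D3(BJ)/def2-SVP in the gas phase, in enthalpy, above the reactant at its lowest located minimum. Harmonic free energy gives a barrier of 26.9 kcal/mol at ωB97M-V/def2-TZVP//B3LYP-D3(BJ)/def2-SVP in the gas phase, in free energy (harmonic, 1 atm), above the reactant at its lowest located minimum. In the molar standard state I have a barrier of 26.9 kcal/mol at ωB97M-V/def2-TZVP//B3LYP-D3(BJ)/def2-SVP in the gas phase, in free energy (harmonic, 1 M), above the reactant at its lowest located minimum. The treatment of low modes after Grimme gives each vibration an entropy between that of a harmonic oscillator and that of a free rotor, the softer the vibration the closer to the rotor, while zero-point energy and enthalpy stay harmonic. With that treatment I get a barrier of 25.9 kcal/mol at ωB97M-V/def2-TZVP//B3LYP-D3(BJ)/def2-SVP in the gas phase, in free energy (low modes after Grimme, 1 atm), above the reactant at its lowest located minimum. In the molar standard state it is a barrier of 25.9 kcal/mol at ωB97M-V/def2-TZVP//B3LYP-D3(BJ)/def2-SVP in the gas phase, in free energy (low modes after Grimme, 1 M), above the reactant at its lowest located minimum.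

Next I hold the structures still and change the method. Keeping the structures of the saddle point and of the minima on both sides as B3LYP-D3(BJ)/def2-SVP gave them, the barrier in electronic energy above the reactant at its lowest located minimum in the gas phase is 12.4 kcal/mol at B3LYP-D3(BJ)/def2-SVP, 20.3 kcal/mol at M06-2X/6-31G(d), 19.2 kcal/mol at ωB97X-D/def2-SVP and 25.8 kcal/mol at ωB97M-V/def2-TZVP. I take two shifts against the method that supplied the geometries. First, in electronic energy in the gas phase, the change from B3LYP-D3(BJ)/def2-SVP to M06-2X/6-31G(d)//B3LYP-D3(BJ)/def2-SVP raises the barrier, counted from the reactant at its lowest located minimum, by 7.9 kcal/mol. Then, in electronic energy in the gas phase, the change from B3LYP-D3(BJ)/def2-SVP to ωB97X-D/def2-SVP//B3LYP-D3(BJ)/def2-SVP raises the barrier, counted from the reactant at its lowest located minimum, by 6.8 kcal/mol.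

The medium comes last, and I try four continuum models in turn. The barrier, counted from the reactant at its lowest located minimum, rises by 2.7 kcal/mol on the way from the gas phase into a conductor-like polarizable continuum model of acetonitrile, at B3LYP-D3(BJ)/def2-SVP, in electronic energy. Next, the barrier, counted from the reactant at its lowest located minimum, rises by 2.3 kcal/mol on the way from the gas phase into the SMD (solvation model based on density) continuum model of acetonitrile, at B3LYP-D3(BJ)/def2-SVP, in electronic energy. Then, the barrier, counted from the reactant at its lowest located minimum, rises by 1.5 kcal/mol on the way from the gas phase into a conductor-like polarizable continuum model of toluene, at B3LYP-D3(BJ)/def2-SVP, in electronic energy. Finally, the barrier, counted from the reactant at its lowest located minimum, rises by 1.5 kcal/mol on the way from the gas phase into the SMD (solvation model based on density) continuum model of toluene, at B3LYP-D3(BJ)/def2-SVP, in electronic energy.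

Where does the step lead? I note a -6.6 kcal/mol reaction energy at B3LYP-D3(BJ)/def2-SVP in the gas phase, in electronic energy, between the minima at the two ends of the path. I note a 2.1 kcal/mol reaction energy at ωB97M-V/def2-TZVP//B3LYP-D3(BJ)/def2-SVP in the gas phase, in electronic energy, between the minima at the two ends of the path. I note a 2.9 kcal/mol reaction energy at ωB97M-V/def2-TZVP//B3LYP-D3(BJ)/def2-SVP in the gas phase, in electronic energy, between the reactant and the product, each at its lowest located minimum. The blind forecast of 6.0 kcal/mol for the reaction energy in electronic energy between the reactant and the product, each at its lowest located minimum at ωB97M-V/def2-TZVP//B3LYP-D3(BJ)/def2-SVP in the gas phase came out 3.1 kcal/mol too high.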